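A: The step as drawn is `O=C(C(F)(F)F)[c:7]1ccc[c:1]([O:6][CH2:2][CH:4]=[CH2:8])[cH:3]1>>O=C(C(F)(F)F)[C:7]1=CC=C[C:1](=[O:6])[C@H:3]1[CH2:8][CH:4]=[CH2:2]`. The ether oxygen O6 sits on ring carbon C1 and carries the allyl chain C2, C4, C8. Ring carbon C3 stands next to C1, bears one hydrogen and has C7 on its other side. C7 carries the trifluoroacetyl group.

B: Which bonds change?

A: C3-C8 forms and O6-C2 breaks. C1-O6 rises to a double bond, C2-C4 rises to a double bond, and C4-C8 drops to a single bond. As drawn, from left to right, this step is a Claisen-type [3,3]-sigmatropic rearrangement of an allyl vinyl or allyl aryl ether, sulfide or amine. At the transition state C1, O6, C2, C4, C8 and C3 form a six-membered ring, a boat, and C7 lies outside it.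

B: What would one expect for the height from the structures alone?

A: The forecaster reasoned that the boat would cost extra through eclipsing and weaker overlap between the forming and breaking bonds. It expected the trifluoroacetyl group to lower electron density at C3, which should slow that carbon's attack on the allyl end. The same group should also help the partly negative oxygen of the new carbonyl. The forecaster judged that these effects would roughly offset, and it expected a barrier slightly above that of the unsubstituted allyl phenyl ether.

B: And the far end of the step?

A: The forecaster reasoned that the ring would lose its aromatic character. It expected a strong carbonyl bond and a carbon-carbon single bond to come in exchange for a weaker carbon-oxygen single bond. Conjugation of the new dienone with the trifluoroacetyl group should help slightly. It expected a mildly uphill step.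

B: How high is the saddle point, then?

A: What follows is electronic energy at ωB97M-V/def2-TZVP on geometries from B3LYP-D3(BJ)/def2-SVP in the gas phase, with each barrier counted from the reactant at its lowest located minimum, wherever nothing else is named. The calculation arrives at a 43.6 kcal/mol barrier above the reactant at its lowest located minimum, in electronic energy at ωB97M-V/def2-TZVP//B3LYP-D3(BJ)/def2-SVP in the gas phase.

B: The blind forecast of 38.0 kcal/mol for the barrier in electronic energy above the reactant at its lowest located minimum at ωB97M-V/def2-TZVP//B3LYP-D3(BJ)/def2-SVP in the gas phase proved 5.6 kcal/mol too low. Does the height depend on the method?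

A: Keeping the structures of the saddle point and of the minima on both sides as B3LYP-D3(BJ)/def2-SVP gave them, the barrier in electronic energy above the reactant at its lowest located minimum in the gas phase is 36.5 kcal/mol at B3LYP-D3(BJ)/def2-SVP, 34.6 kcal/mol at B3LYP-D3(BJ)/def2-TZVP, 45.4 kcal/mol at M06-2X/6-31G(d), 44.9 kcal/mol at ωB97X-D/def2-SVP and 43.6 kcal/mol at ωB97M-V/def2-TZVP.

B: And measured against the level that made the geometries?

A: In the first case, going from B3LYP-D3(BJ)/def2-SVP to B3LYP-D3(BJ)/def2-TZVP//B3LYP-D3(BJ)/def2-SVP, in electronic energy in the gas phase, lowers the barrier, counted from the reactant at its lowest located minimum, by 1.9 kcal/mol. Next, going from B3LYP-D3(BJ)/def2-SVP to M06-2X/6-31G(d)//B3LYP-D3(BJ)/def2-SVP, in electronic energy in the gas phase, raises the barrier, counted from the reactant at its lowest located minimum, by 8.9 kcal/mol. Then, going from B3LYP-D3(BJ)/def2-SVP to ωB97X-D/def2-SVP//B3LYP-D3(BJ)/def2-SVP, in electronic energy in the gas phase, raises the barrier, counted from the reactant at its lowest located minimum, by 8.4 kcal/mol.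

B: Where does the step lead?

A: The step ends with a reaction energy that comes to 9.5 kcal/mol between the reactant and the product, each at its lowest located minimum, in electronic energy at ωB97M-V/def2-TZVP//B3LYP-D3(BJ)/def2-SVP in the gas phase.

B: The blind forecast of 4.0 kcal/mol for the reaction energy in electronic energy between the reactant and the product, each at its lowest located minimum at ωB97M-V/def2-TZVP//B3LYP-D3(BJ)/def2-SVP in the gas phase proved 5.5 kcal/mol too low. And the two minima of the path itself?

A: That pair has a reaction energy that comes to 11.1 kcal/mol between the minima at the two ends of the path, in electronic energy at ωB97M-V/def2-TZVP//B3LYP-D3(BJ)/def2-SVP in the gas phase. The same pair shows a reaction energy that comes to 12.6 kcal/mol between the minima at the two ends of the path, in electronic energy at B3LYP-D3(BJ)/def2-SVP in the gas phase.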